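`Fc1c(F)c(F)c([C:6](=[O:5])[N-:4][N+:9]#[C:3]c2ccccc2)c(F)c1F`

A pentafluorophenyl ring sits on C6 and an unsubstituted phenyl ring sits on C3, in the reaction as drawn: `Fc1c(F)c(F)c([C:6](=[O:5])[N-:4][N+:9]#[C:3]c2ccccc2)c(F)c1F>>Fc1c(F)c(F)c(-[c:6]2[o:5][c:3](-c3ccccc3)[n:9][n:4]2)c(F)c1F`. The step drawn here, read from left to right, is a ring closure of an N-acyl nitrile imine to a 1,3,4-oxadiazole.

What is the molecule on the left? It is an open chain with an aryl ring at each end. C6 is a carbonyl carbon, doubly bonded to O5 and singly bonded to N4. N4 carries a formal negative charge and is bonded to N9, which carries a formal positive charge. N9 is triply bonded to C3.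

What is the molecule on the right? It is a neutral molecule with no formal charges, and its centre is a five-membered ring of O5, C3, N9, N4 and C6. In this ring O5 links the two carbons, and the two nitrogens stand next to each other.

Which bond is new? C3-O5 forms and closes the ring, joining the carbonyl oxygen to the carbon that bears the phenyl ring.

Which bonds are gone? No pair of labelled atoms loses its bond. Three bonds change as drawn: C6-O5 drops to a single bond, N4-C6 rises to a double bond, and C3-N9 drops from triple to double.

What surrounds the atoms of the new bond? On the left C3 has two neighbours, N9 and a phenyl carbon, and O5 has one, C6. On the right C3 has three neighbours and O5 has two. The pentafluorophenyl ring carries fluorine on both carbons next to its attachment to C6.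

Electronic energies in the gas phase are used throughout; a reaction energy is the difference between the reactant and the product, each at its lowest located minimum; both levels are run on one set of geometries, from B3LYP-D3(BJ)/def2-SVP. For this step the calculation gives a reaction energy of -31.6 kcal/mol at B3LYP-D3(BJ)/def2-SVP and of -29.6 kcal/mol at B3LYP-D3(BJ)/def2-TZVP: the reaction energy shifts by +2.0 kcal/mol. In this class, with 134 steps counted, the shift has a median of +0.9 kcal/mol, eight of ten from +0.1 kcal/mol to +1.4 kcal/mol; this step is among those counted and lies over that span. As to a further step of the class, the estimate of the reaction energy at B3LYP-D3(BJ)/def2-TZVP is the value at B3LYP-D3(BJ)/def2-SVP plus 0.9 kcal/mol; 0.8 kcal/mol is the margin, as far as that span reaches from the median; what the margin covers is the shift's spread among the counted steps, not the error of either level. On this step: -31.6 kcal/mol plus 0.9 kcal/mol gives -30.7 kcal/mol, against -29.6 kcal/mol at B3LYP-D3(BJ)/def2-TZVP; the difference, 1.1 kcal/mol, is outside the margin. This step's reaction energy is better taken from ωB97M-V/def2-TZVP, which on the same geometries gives -38.7 kcal/mol.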